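Three groups sit on or next to the reacting atoms of the ketone in `C/N=[C:9](/N)[C:8](=[O:4])[CH2:5]C>>[O+:4]#[C-:8].C/N=[C:9](/N)[CH2:5]C`: an ethyl group whose methylene end is C5, the carbonyl group of C8 and O4, and an amidine unit whose carbon is C9. The steps of one class all share one pattern of changing bonds between the same elements; in this step a carbon-carbon bond forms, two carbon-carbon bonds break and a carbon-oxygen double bond becomes a triple bond; the members are steps that start from one molecule, taken from two public data sets and computed anew. The class takes in which changing bonds share an atom and leaves out all else in a structure; in size the members go up to 10 non-hydrogen atoms. C8 stands between the two carbon substituents, bound to C5 and to C9. C9 bears an amino group and a double bond to a nitrogen, and that nitrogen bears a methyl group. C5 has two hydrogens and the methyl group of the ethyl chain as its other neighbours. The reactant is a single open chain, and the step removes C8 with O4 from the middle of it. C5-C8 breaks and C9-C8 breaks, which leaves C8 bound to O4 alone. C5-C9 is the new bond, made between the two atoms that flanked C8. At the saddle point C5, C8 and C9 form a three-membered ring, and O4 lies outside it. One product is carbon monoxide, drawn with a triple bond between C8 and O4, a formal negative charge on C8 and a formal positive charge on O4. The other is an amidine in which C9 now bears the ethyl group through C5. The geometries come from B3LYP-D3(BJ)/def2-SVP; the barriers, electronic energies in the gas phase, count from the minimum at the reactant end of the path. 79.3 kcal/mol at B3LYP-D3(BJ)/def2-SVP, 84.8 kcal/mol at ωB97M-V/def2-TZVP: this step's barrier moves by +5.5 kcal/mol between the two. Of its class 37 steps are computed alike: for them that move has a median of +1.0 kcal/mol, and eight of ten lie between -2.5 kcal/mol and +5.0 kcal/mol: this step lies over the upper end of that span. Here the allowance outweighs the class's median move, +1.0 kcal/mol; take the barrier at B3LYP-D3(BJ)/def2-SVP of a next step computed alike and add the median of its class; the barrier at ωB97M-V/def2-TZVP should lie within 4.0 kcal/mol of that: it held in eight of ten or more of these steps. This step's own barriers, 79.3 kcal/mol at B3LYP-D3(BJ)/def2-SVP and 84.8 kcal/mol at ωB97M-V/def2-TZVP, differ by 5.5 kcal/mol; once the median is added the distance is 4.5 kcal/mol (the sum: 80.3 kcal/mol): outside the allowance. This step is one of the 37 steps counted.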